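As drawn, `O=C1C[O:4][C@@H:5]2[C@H]1[CH2:3]2>>O=C1C[O+:4]=[C-:5][C@H]1[CH3:3]` has C5 bearing H5, the ring oxygen O4 and the methylene carbon C3, with a methine carbon as its fourth neighbour and a ketone carbonyl attached to that methine carbon. This step is classed by the bonds that change in it: a carbon-hydrogen bond forms, a carbon-carbon bond breaks, a carbon-hydrogen bond breaks and a carbon-oxygen single bond becomes a double bond; the other members are steps that start from one molecule, taken from two public data sets and computed anew, that share this pattern. Membership goes by the changing bonds and by which of them share an atom, not by what else the molecule bears; the largest member has 10 non-hydrogen atoms. The reactant is a bicyclic ketone with two rings that share the bond from C5 to the methine carbon. The five-membered ring holds the ketone carbon, a second methylene carbon, O4, C5 and the methine carbon; the three-membered ring holds C5, C3 and the methine carbon. O4 is an ether oxygen and bears no charge. C5 and the methine carbon are stereocentres as drawn, and C3 bears two hydrogens of its own. Across the step the C5-H5 bond breaks, the C5-C3 bond breaks and opens the three-membered ring, and the C3-H5 bond forms, while O4-C5 rises to a double bond. At the saddle point three of the four named atoms form a ring, and the other labelled atom lies outside it. In the product C3 is a methyl group on the methine carbon, C5 bears no hydrogen and a formal negative charge, and O4 bears a formal positive charge. Measured from the minimum at the reactant end of the path, the two barriers share one level, B3LYP-D3(BJ)/def2-SVP, which also gave geometries and harmonic frequencies; the gas counts as ideal, 1 atm, 298.15 K; in this class one molecule passes through the saddle point. A free energy of activation holds more than the electronic barrier: the changes in zero-point energy and thermal enthalpy, and the entropy change times minus the temperature. In free energy the barrier of this step reads 55.9 kcal/mol, in electronic energy 59.7 kcal/mol: they differ by the correction, -3.8 kcal/mol. -0.1 kcal/mol is the entropy term by itself: translation and nearly all rotation of the single molecule carry through to the saddle point unchanged. In the 199 steps counted for this class the median correction is -4.2 kcal/mol, four in five from -6.1 kcal/mol to -3.2 kcal/mol; this step's correction lies inside that range. On a further step of the class take 4.2 kcal/mol off the electronic barrier and keep a margin of 1.9 kcal/mol: that held in at least four of five counted steps. 59.7 kcal/mol less 4.2 kcal/mol leaves 55.5 kcal/mol; computed: 55.9 kcal/mol; the gap, 0.4 kcal/mol, lies inside the margin.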